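Begin with what is drawn: `N(C(=O)/[CH:2]=[CH:5]/c1ccccc1)c1ncccn1.[CH:8]1[CH:3]=[CH:1]C[CH:7]=1.FC(c1cc(cc(c1)C(F)(F)F)NC(=S)Nc1cc(cc(C(F)(F)F)c1)C(F)(F)F)(F)F>>c1c(cccc1)[C@@H:5]1[C@H:7]2[CH:8]=[CH:3][C@@H:1]([C@H:2]1C(=O)Nc1ncccn1)C2.FC(F)(c1cc(cc(C(F)(F)F)c1)NC(=S)Nc1cc(cc(C(F)(F)F)c1)C(F)(F)F)F`. As drawn, the step is a Diels-Alder reaction of an unsaturated carbonyl compound with a thiourea beside it.

The substrate carries an amide with a pyrimidine ring on C2 and a phenyl ring on C5, and the alkene double bond joins these two carbons. The cyclopentadiene is a five-membered ring with double bonds at C7-C8 and C3-C1, and C7 and C1 are the ends of its diene. The diaryl thiourea, with its four trifluoromethyl groups, is drawn the same on both sides. In the product, C5-C7 and C2-C1 are new bonds. C2-C5, C7-C8 and C3-C1 each drop to a single bond, and C8-C3 becomes a double bond.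

The forecaster had the structures, the changing bonds, the method and what was asked, and no number. The forecaster reasoned that the carbonyl would polarise the alkene, so C5 should be the electrophilic end. The forecaster expected C5-C7 to be the more advanced bond at the saddle point and C2-C1 the less advanced. It reasoned that a thiourea bound at the carbonyl would strengthen this bias. It argued that conjugation of the phenyl group on C5 with the alkene would oppose the bias, and it judged that the imbalance should be moderate.

For the height of the climb, the forecaster judged the cyclopentadiene a reactive, pre-organized diene. The forecaster reasoned that the phenyl group would raise the barrier by costing conjugation. It reasoned that thiourea activation would lower the barrier. The forecaster concluded that these effects would roughly offset.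

Now to the calculation. OrbMol v2 (a neural network potential) supplied both geometries and energies. The potential approximates ωB97M-V with def2-TZVPD. A small network trained on similar steps at the potential's target DFT level corrected both geometries and energies. The measure is gas-phase electronic energy, from the path's first minimum; at the reactant end the molecules lie together as a single complex.

The optimised transition state has C5-C7 of length 2.09 Å in the transition state. The forecast of 2.10 Å for C5-C7 turned out 0.01 Å too long. The same structure has C2-C1 measuring 2.31 Å at the saddle. The guess of 2.50 Å for C2-C1 was 0.19 Å too long. For comparison, the finished bonds are a C5-C7 distance of 1.57 Å at the product end of the path and a C2-C1 distance of 1.57 Å at the path's end.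

Distances are one measure, and bond orders are another. The Wiberg bond orders stem from GFN2-xTB. The transition state has C5-C7 with a bond order of 0.38 in the transition structure and C2-C1 with a bond order of 0.26. The alkene of the substrate appears there as C2-C5 with a bond order of 1.40. Around the diene the same structure has C7-C8 with a bond order of 1.42, C8-C3 with a bond order of 1.41 and C3-C1 with a bond order of 1.48.

On the energy balance, the step has an energy change of -17.8 kcal/mol between the two end minima, where the products stay together as one complex. The climb to the transition state is an activation barrier of 19.1 kcal/mol. The blind forecast of 20.0 kcal/mol for the barrier proved 0.9 kcal/mol too high. The start is one located arrangement of the partners, in one conformer, which need not be the lowest. A hydrogen bond that is not drawn joins a hydrogen on nitrogen of the diaryl thiourea to a carbonyl oxygen at all three points. A hydrogen bond that is not drawn joins another hydrogen on nitrogen of the diaryl thiourea to a carbonyl oxygen at all three points. The carbonyl group on the alkene lies under the diene (endo), and the other approach is not told here.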